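Which groups sit on the reacting atoms? In `CC[C:1](C)=[N+:8]=[N-:9]` the carbon C1 carries an ethyl and a methyl group and is joined to N8, with N9 at the end of the chain. In `CC(C)C[C:2]#[CH:4]` the alkyne carbon C2 carries an isobutyl group, and C4 carries one hydrogen.

What do the two molecules become? The step as drawn is `CC[C:1](C)=[N+:8]=[N-:9].CC(C)C[C:2]#[CH:4]>>CC[C@@:1]1(C)[N:8]=[N:9][CH:4]=[C:2]1CC(C)C`. C1-C2 forms and N9-C4 forms. The product holds a ring of five atoms. As drawn, from left to right, this step is a 1,3-dipolar cycloaddition of a diazo compound to an alkyne.

How hard should this be? The forecaster reasoned that an alkyl alkyne with no activating group would be a weak partner. It reasoned that pairing C1 with C2 would bring the isobutyl group against the two alkyl groups on C1. The same pairing was expected to go against the usual electronic preference of the diazo carbon for C4. Both effects should put the barrier above that of a simple parent addition.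

And how much energy should the step release? The forecaster reasoned that two new sigma bonds would replace one alkyne pi bond and the cumulated bonding of the dipole. It expected a clearly exothermic step. The forecaster thought that the product ring would miss the full stabilisation of a tautomeric pyrazole. The step should release slightly less than an unsubstituted parent case.

How high is the barrier? Energies are given in electronic energy at ωB97M-V/def2-TZVP//B3LYP-D3(BJ)/def2-SVP in the gas phase and a barrier is counted from the separated molecules, unless something else is named. The calculation finds a barrier of 12.9 kcal/mol above the separated molecules, in electronic energy at ωB97M-V/def2-TZVP//B3LYP-D3(BJ)/def2-SVP in the gas phase. The blind forecast of 21.0 kcal/mol for the barrier in electronic energy above the separated molecules at ωB97M-V/def2-TZVP//B3LYP-D3(BJ)/def2-SVP in the gas phase was 8.1 kcal/mol too high.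

From where is that climb counted? A second starting point gives a barrier of 17.3 kcal/mol above the complex of the two partners, in electronic energy at ωB97M-V/def2-TZVP//B3LYP-D3(BJ)/def2-SVP in the gas phase.

How far apart do the two zeros lie? Counted from the complex of the two partners the barrier in electronic energy at B3LYP-D3(BJ)/def2-SVP in the gas phase is 5.6 kcal/mol higher than counted from the separated molecules. The depth of the complex is no sharp number here: in a double-zeta basis close partners borrow each other's basis functions, and that lowers both the complex and the transition state by a few kcal/mol against the separated molecules.

What do other levels give on the same geometries? One set of structures, the saddle point and the minima on both sides as optimised at B3LYP-D3(BJ)/def2-SVP, gives a barrier in electronic energy above the separated molecules in the gas phase of 10.0 kcal/mol at B3LYP-D3(BJ)/def2-SVP, 17.5 kcal/mol at B3LYP/6-31G(d), 12.4 kcal/mol at B3LYP-D3(BJ)/def2-TZVP, 9.5 kcal/mol at PBE0-D3(BJ)/def2-SVP and 12.9 kcal/mol at ωB97M-V/def2-TZVP.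

How far does each one move the number? Set against B3LYP-D3(BJ)/def2-SVP, B3LYP/6-31G(d)//B3LYP-D3(BJ)/def2-SVP raises the barrier, counted from the separated molecules, by 7.5 kcal/mol; both barriers are in electronic energy in the gas phase. Next, set against B3LYP-D3(BJ)/def2-SVP, B3LYP-D3(BJ)/def2-TZVP//B3LYP-D3(BJ)/def2-SVP raises the barrier, counted from the separated molecules, by 2.4 kcal/mol; both barriers are in electronic energy in the gas phase. Then, set against B3LYP-D3(BJ)/def2-SVP, PBE0-D3(BJ)/def2-SVP//B3LYP-D3(BJ)/def2-SVP moves the barrier, counted from the separated molecules, by 0.5 kcal/mol: the two values count as about the same; both barriers are in electronic energy in the gas phase.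

And the surrounding medium? At B3LYP-D3(BJ)/def2-SVP, in electronic energy, a conductor-like polarizable continuum model of acetonitrile in place of the gas phase raises the barrier, counted from the separated molecules, by 1.4 kcal/mol, and at B3LYP-D3(BJ)/def2-SVP, in electronic energy, the SMD (solvation model based on density) continuum model of acetonitrile in place of the gas phase raises the barrier, counted from the separated molecules, by 1.3 kcal/mol. At B3LYP-D3(BJ)/def2-SVP, in electronic energy, a conductor-like polarizable continuum model of toluene in place of the gas phase moves the barrier, counted from the separated molecules, by 0.8 kcal/mol: the two values count as about the same, and at B3LYP-D3(BJ)/def2-SVP, in electronic energy, the SMD (solvation model based on density) continuum model of toluene in place of the gas phase raises the barrier, counted from the separated molecules, by 1.3 kcal/mol.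

Where does the step lead? The two sides show a -60.1 kcal/mol reaction energy between the separate, relaxed molecules of the two sides, in electronic energy at ωB97M-V/def2-TZVP//B3LYP-D3(BJ)/def2-SVP in the gas phase. On that figure, the blind forecast of -38.0 kcal/mol for the reaction energy in electronic energy between the separate, relaxed molecules of the two sides at ωB97M-V/def2-TZVP//B3LYP-D3(BJ)/def2-SVP in the gas phase was 22.1 kcal/mol too high. The path itself has a -55.7 kcal/mol reaction energy between the minima at the two ends of the path, in electronic energy at ωB97M-V/def2-TZVP//B3LYP-D3(BJ)/def2-SVP in the gas phase.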